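What is the barrier of the step below, and which of its numbers deserves that name?

Read from left to right in `COc1ccccc1[C:5](=[O:7])[CH2:4][SiH3:3]>>COc1ccccc1[C:5]([O:7][SiH3:3])=[CH2:4]`, C5 is the carbon of a ketone: it bears the aryl ring with its ortho methoxy group, a double bond to O7 and a single bond to the methylene carbon C4. C4 carries the silyl group through Si3, so Si3 and O7 are linked through C4 and C5. As drawn, from left to right, this step is a 1,3-shift of a silyl group from carbon to oxygen. Si3-O7 forms and Si3-C4 breaks, while C5-O7 drops to a single bond and C4-C5 rises to a double bond.

The forecaster reasoned that a silicon-oxygen bond would be considerably stronger than a silicon-carbon bond. That gain should outweigh the cost of trading a carbonyl double bond for a carbon-carbon double bond. The step should therefore run clearly downhill. The forecaster thought that silicon's ability to expand its coordination would ease the shift. The oxygen would still have to bend toward silicon while the carbon-silicon bond stretched. The forecaster reasoned that the aryl ketone would only modestly stabilise the negative charge developing at C4. These costs should decide the height of the barrier.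

Which energy is meant must be fixed before any number is read. The setting, unless another is named: electronic energy, ωB97M-V/def2-TZVP//B3LYP-D3(BJ)/def2-SVP, the gas phase, with a barrier measured from the reactant at its lowest located minimum. The calculation finds a barrier of 27.4 kcal/mol at ωB97M-V/def2-TZVP//B3LYP-D3(BJ)/def2-SVP in the gas phase, in electronic energy, above the reactant at its lowest located minimum. The blind forecast of 36.0 kcal/mol for the barrier in electronic energy above the reactant at its lowest located minimum at ωB97M-V/def2-TZVP//B3LYP-D3(BJ)/def2-SVP in the gas phase was 8.6 kcal/mol too high.

Zero-point energy is the next kind, and the step shows a barrier of 26.4 kcal/mol at ωB97M-V/def2-TZVP//B3LYP-D3(BJ)/def2-SVP in the gas phase, in electronic energy with zero-point energy, above the reactant at its lowest located minimum. Enthalpy brings a barrier of 26.1 kcal/mol at ωB97M-V/def2-TZVP//B3LYP-D3(BJ)/def2-SVP in the gas phase, in enthalpy, above the reactant at its lowest located minimum. At B3LYP-D3(BJ)/def2-SVP in the gas phase, enthalpy in place of electronic energy lowers the barrier, counted from the reactant at its lowest located minimum, by 1.3 kcal/mol.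

The free energy of activation is the free-energy difference between the saddle point and the starting minimum, the quantity that enters the rate constant in transition-state theory. In free energy the step has a barrier of 26.8 kcal/mol at ωB97M-V/def2-TZVP//B3LYP-D3(BJ)/def2-SVP in the gas phase, in free energy (harmonic, 1 atm), above the reactant at its lowest located minimum. At B3LYP-D3(BJ)/def2-SVP in the gas phase, free energy (harmonic, 1 atm) in place of electronic energy moves the barrier, counted from the reactant at its lowest located minimum, by 0.6 kcal/mol: the two values count as about the same. Low modes treated after Grimme give a barrier of 26.7 kcal/mol at ωB97M-V/def2-TZVP//B3LYP-D3(BJ)/def2-SVP in the gas phase, in free energy (low modes after Grimme, 1 atm), above the reactant at its lowest located minimum. For the other standard state, the harmonic treatment yields a barrier of 26.8 kcal/mol at ωB97M-V/def2-TZVP//B3LYP-D3(BJ)/def2-SVP in the gas phase, in free energy (harmonic, 1 M), above the reactant at its lowest located minimum. With the low modes after Grimme, that standard state yields a barrier of 26.7 kcal/mol at ωB97M-V/def2-TZVP//B3LYP-D3(BJ)/def2-SVP in the gas phase, in free energy (low modes after Grimme, 1 M), above the reactant at its lowest located minimum.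

The count can also begin somewhere else. The reactant end of the path is a starting point of its own, and there the step shows a barrier of 25.4 kcal/mol at ωB97M-V/def2-TZVP//B3LYP-D3(BJ)/def2-SVP in the gas phase, in electronic energy, above the minimum at the reactant end of the path.

Where does the step lead? The path ends with a reaction energy of -6.7 kcal/mol at ωB97M-V/def2-TZVP//B3LYP-D3(BJ)/def2-SVP in the gas phase, in electronic energy, between the minima at the two ends of the path. The geometry level gives a reaction energy of -3.8 kcal/mol at B3LYP-D3(BJ)/def2-SVP in the gas phase, in electronic energy, between the minima at the two ends of the path. The step has a reaction energy of -4.7 kcal/mol at ωB97M-V/def2-TZVP//B3LYP-D3(BJ)/def2-SVP in the gas phase, in electronic energy, between the reactant and the product, each at its lowest located minimum. The blind forecast of -15.0 kcal/mol for the reaction energy in electronic energy between the reactant and the product, each at its lowest located minimum at ωB97M-V/def2-TZVP//B3LYP-D3(BJ)/def2-SVP in the gas phase was 10.3 kcal/mol too low.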